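Student: What does it take for the substrate to add the fluorophenyl nitrile oxide?

Tutor: How far have the new bonds formed at the transition state, and what does reaching it cost? Let us begin with the labelled reaction: `Nc1ncnc2c1ncn2[C@@H]1O[C@H](CO)[C@@H](O)[C@]1(O)[CH:9]=[CH2:5].Fc1ccc([C:1]#[N+:7][O-:3])cc1>>Nc1ncnc2c1ncn2[C@@H]1O[C@H](CO)[C@@H](O)[C@]1(O)[C@@H:9]1[CH2:5][C:1](c2ccc(F)cc2)=[N:7][O:3]1`

The drawing shows a cycloaddition of a nitrile oxide to a terminal alkene.

Read the left side atom by atom. In the substrate, C5 is the terminal methylene carbon and C9 carries one hydrogen. C9 is also joined to a carbon of the five-membered ring, and that ring contains one oxygen. The ring carbon bearing C9 has a hydroxyl group, and its neighbour in the ring carries the fused bicyclic base through a nitrogen. In the fluorophenyl nitrile oxide, C1 bears the fluorophenyl ring and is triply bonded to N7. N7 has a formal positive charge, and O3, joined to it, has a formal negative charge.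

Now compare the right side. C5-C1 is a new bond, and C9-O3 is a new bond. C5-C9 is double in the substrate and becomes single in the product, and C1-N7 goes from triple to double. The product carries a new five-membered ring, made up of the two alkene carbons and the three atoms of the nitrile oxide unit.

That leaves some questions open. How long are the new bonds at the transition state? How much bonding do they have there, and what has become of the bonds they draw on? Which partner gives electrons?

For the bonding, note that GFN2-xTB gave charges and Wiberg bond orders. The optimised transition state has 2.17 Å for C5-C1 and 2.34 Å for C9-O3. For comparison, the computation shows C5-C1 at 1.50 Å at the product end of the path and C9-O3 at 1.45 Å at the end of the path.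

Look next at the bond orders of the new contacts. The transition state has a C5-C1 bond order of 0.26 in the transition structure and a C9-O3 bond order of 0.17. The bonds present in the reactants come out with a C5-C9 bond order of 1.70, a C1-N7 bond order of 2.08 and an N7-O3 bond order of 1.35.

As for the electrons, the substrate has given up electron density at the transition state, and the fluorophenyl nitrile oxide has taken up electron density at the saddle point.

Only now do we turn to the energy: what is the barrier, and where does the step finish?

The origin of energies and geometries is OrbMol v2, which is a neural network potential. The potential was trained to match ωB97M-V with def2-TZVPD. A small network taught on similar steps at the potential's target DFT level corrected both geometries and energies.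

For the energies, the measure is gas-phase electronic energy, from the separate molecules. The calculation shows a 7.5 kcal/mol barrier. The step closes with a -54.9 kcal/mol reaction energy, between the isolated, relaxed molecules of the two sides. The path started from a single initial conformer. A hydrogen bond that is not drawn joins a hydroxyl hydrogen to O3 at all three points.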